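Look at the step as drawn and ask which groups sit on or next to the reacting atoms: `c1cc[c:8]([N+:9]#[C-:3])c(C2CCCC2)c1>>c1cc[c:8]([C:3]#[N:9])c(C2CCCC2)c1`. As drawn, from left to right, this step is a rearrangement of an isocyanide to a nitrile. What is the molecule on the left? It is a benzene ring with two substituents on neighbouring ring carbons: an isocyano group on C8 and a cyclopentyl group on the ring carbon next to C8. Within the isocyano group, N9 is the atom attached to the ring, and C3 is the terminal atom, joined to N9 by a triple bond. You can read two formal charges there, plus on N9 and minus on C3. And the molecule on the right? It is a benzene ring with a cyano group on C8 and the cyclopentyl group on the neighbouring ring carbon, and it carries no formal charges. In its cyano group, C3 is the atom attached to the ring and N9 is the terminal atom. Which bonds differ between the two sides? C8-C3 forms, and C8-N9 breaks. What sits at the reacting atoms? C8 has two ring neighbours, one of them the carbon with the cyclopentyl group, and none of C8, C3 and N9 bears a hydrogen. Each reaction energy is taken between the reactant and the product, each at its lowest located minimum; one set of geometries, optimised at B3LYP-D3(BJ)/def2-SVP, serves both levels; electronic energies in the gas phase are used throughout. This step's reaction energy reads -19.2 kcal/mol at B3LYP-D3(BJ)/def2-SVP and -21.0 kcal/mol at B3LYP-D3(BJ)/def2-TZVP: a shift of -1.8 kcal/mol. Over 192 counted steps of this class, the median shift is -1.6 kcal/mol, with eight of ten between -1.7 kcal/mol and -1.3 kcal/mol; among those counted, this step lies under that span. Given a further step of the class, its reaction energy at B3LYP-D3(BJ)/def2-SVP less 1.6 kcal/mol stands for the one at B3LYP-D3(BJ)/def2-TZVP, allowing 0.3 kcal/mol (how far that span reaches from its median); the margin tells how well the one level can stand in for the other in this class, not how accurate either is. For this step the rule yields -19.2 kcal/mol less 1.6 kcal/mol, that is -20.8 kcal/mol; the calculation at B3LYP-D3(BJ)/def2-TZVP has -21.0 kcal/mol, 0.2 kcal/mol away, inside the margin; since the margin is the span's longer side, a step beyond the end nearer the median can still lie inside it.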